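`CC(=O)[CH:6]=[N+:9]=[N-:3].C[C:4]([N+](=O)[O-])=[CH2:7]`

Five atoms, C6, N9, N3, C4 and C7, make up the ring of reacting atoms at the saddle point, where the acetyl carbonyl group lies s-trans to the reacting C6-N9 double bond. Three of them come from `CC(=O)[CH:6]=[N+:9]=[N-:3]`, in which C6 carries an acetyl group and a hydrogen and is joined through N9 to the terminal N3. The other two come from `C[C:4]([N+](=O)[O-])=[CH2:7]`, where C4 bears a methyl group and a nitro group and C7 is a methylene end. The whole step is written `CC(=O)[CH:6]=[N+:9]=[N-:3].C[C:4]([N+](=O)[O-])=[CH2:7]>>CC(=O)[C@@H:6]1[N:9]=[N:3][C@:4](C)([N+](=O)[O-])[CH2:7]1`. Two bonds form: C6-C7 is a new bond between the two carbon ends, and N3-C4 is a new bond from the terminal nitrogen to the substituted carbon. In the drawn structures C6-N9 drops to a single bond and C7-C4 drops to a single bond, while N9 and N3 stay doubly bonded as drawn. The product `CC(=O)[C@H]1C[C@@](C)([N+](=O)[O-])N=N1` holds the acetyl group on one ring carbon and the methyl and nitro groups on another, with the methylene carbon between them.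

How high does the saddle point of this ring closure lie, and what does the product side give back? The convention comes before any value: unless something else is named, an energy here is an electronic energy at B3LYP-D3(BJ)/def2-SVP in the gas phase, and a barrier is counted from the separated molecules. At the geometry's own level the calculation finds a barrier in electronic energy above the separated molecules at B3LYP-D3(BJ)/def2-SVP in the gas phase that comes to 8.3 kcal/mol. For the two sides of the step it yields a -26.6 kcal/mol reaction energy in electronic energy between the separate, relaxed molecules of the two sides at B3LYP-D3(BJ)/def2-SVP in the gas phase.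

How far does the barrier differ when other levels are applied as single points to the same set of optimised structures? The first variant keeps the name of the functional and takes another basis set, and it returns a barrier in electronic energy above the separated molecules at B3LYP-D3(BJ)/6-31G(d)//B3LYP-D3(BJ)/def2-SVP in the gas phase that comes to 7.4 kcal/mol. Against the geometry's own level, in electronic energy in the gas phase, the change from B3LYP-D3(BJ)/def2-SVP to B3LYP-D3(BJ)/6-31G(d)//B3LYP-D3(BJ)/def2-SVP moves the barrier, counted from the separated molecules, by 0.9 kcal/mol, which counts as about the same. The reaction energy is then a -28.5 kcal/mol reaction energy in electronic energy between the separate, relaxed molecules of the two sides at B3LYP-D3(BJ)/6-31G(d)//B3LYP-D3(BJ)/def2-SVP in the gas phase.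

Next in the sequence of names stands a level for which the result is a barrier in electronic energy above the separated molecules at ωB97X-D/6-311+G(d,p)//B3LYP-D3(BJ)/def2-SVP in the gas phase that comes to 12.0 kcal/mol. Here, in electronic energy in the gas phase, the change from B3LYP-D3(BJ)/def2-SVP to ωB97X-D/6-311+G(d,p)//B3LYP-D3(BJ)/def2-SVP raises the barrier, counted from the separated molecules, by 3.7 kcal/mol. Beside it stands a -31.6 kcal/mol reaction energy in electronic energy between the separate, relaxed molecules of the two sides at ωB97X-D/6-311+G(d,p)//B3LYP-D3(BJ)/def2-SVP in the gas phase.

The remaining level provides a barrier in electronic energy above the separated molecules at ωB97M-V/def2-TZVP//B3LYP-D3(BJ)/def2-SVP in the gas phase that comes to 12.7 kcal/mol, along with a -32.7 kcal/mol reaction energy in electronic energy between the separate, relaxed molecules of the two sides at ωB97M-V/def2-TZVP//B3LYP-D3(BJ)/def2-SVP in the gas phase. As for its shift, in electronic energy in the gas phase, the change from B3LYP-D3(BJ)/def2-SVP to ωB97M-V/def2-TZVP//B3LYP-D3(BJ)/def2-SVP raises the barrier, counted from the separated molecules, by 4.4 kcal/mol.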